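`C[C:7](C)(/[CH:1]=[CH:4]/c1ccoc1)[O:6][C:2]#[N:3]`

Two methyl groups sit on C7, which also bears O6 of the cyanate group, and a furan ring sits on C4 at the other end of the C1-C4 double bond: `C[C:7](C)(/[CH:1]=[CH:4]/c1ccoc1)[O:6][C:2]#[N:3]>>C[C:7](C)=[CH:1][C@@H:4](c1ccoc1)[N:3]=[C:2]=[O:6]`. Read from the drawing, N3-C4 forms and O6-C7 breaks. C2-O6 rises to a double bond, C7-C1 rises to a double bond, and C1-C4 drops to a single bond. At the transition state the reacting atoms form a ring of six atoms.

As drawn, from left to right, this step is a [3,3]-sigmatropic rearrangement of an allylic cyanate or thiocyanate to an isocyanate or isothiocyanate.

The forecaster reasoned that the two methyl groups on C7 would stabilise partial positive character at this tertiary centre as O6-C7 breaks. The forecaster expected the furan ring on C4 to stabilise any radical or cationic character developing there. The forecaster concluded that these features should ease the barrier. For the overall change, the forecaster argued that the carbon-oxygen and nitrogen-carbon double bonds of the product should be far more stable than the carbon-oxygen single bond and carbon-nitrogen triple bond of the reactant. The forecaster expected the shift from a disubstituted to a trisubstituted alkene to help. The lost conjugation between the alkene and the furan ring should cost a little.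

How high, then, is the saddle point? The setting, unless another is named: electronic energy, ωB97M-V/def2-TZVP//B3LYP-D3(BJ)/def2-SVP, the gas phase, with a barrier measured from the reactant at its lowest located minimum. The calculation places the saddle point at a barrier of 14.7 kcal/mol above the reactant at its lowest located minimum, in electronic energy at ωB97M-V/def2-TZVP//B3LYP-D3(BJ)/def2-SVP in the gas phase. The blind forecast of 18.0 kcal/mol for the barrier in electronic energy above the reactant at its lowest located minimum at ωB97M-V/def2-TZVP//B3LYP-D3(BJ)/def2-SVP in the gas phase turned out 3.3 kcal/mol too high.

The same saddle point carries other numbers, one for each kind of energy. The first correction gives a barrier of 13.5 kcal/mol above the reactant at its lowest located minimum, in electronic energy with zero-point energy at ωB97M-V/def2-TZVP//B3LYP-D3(BJ)/def2-SVP in the gas phase. The next kind brings a barrier of 13.5 kcal/mol above the reactant at its lowest located minimum, in enthalpy at ωB97M-V/def2-TZVP//B3LYP-D3(BJ)/def2-SVP in the gas phase. The free energy of activation is the difference in Gibbs free energy between the transition state and the reactant, the quantity that governs the rate of the step. Its plain form comes to a barrier of 14.0 kcal/mol above the reactant at its lowest located minimum, in free energy (harmonic, 1 atm) at ωB97M-V/def2-TZVP//B3LYP-D3(BJ)/def2-SVP in the gas phase. A separate treatment of the soft vibrations yields a barrier of 13.7 kcal/mol above the reactant at its lowest located minimum, in free energy (low modes after Grimme, 1 atm) at ωB97M-V/def2-TZVP//B3LYP-D3(BJ)/def2-SVP in the gas phase. The other standard state gives a barrier of 14.0 kcal/mol above the reactant at its lowest located minimum, in free energy (harmonic, 1 M) at ωB97M-V/def2-TZVP//B3LYP-D3(BJ)/def2-SVP in the gas phase. Both changes at once give a barrier of 13.7 kcal/mol above the reactant at its lowest located minimum, in free energy (low modes after Grimme, 1 M) at ωB97M-V/def2-TZVP//B3LYP-D3(BJ)/def2-SVP in the gas phase.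

A count can also start from the structure that the path itself begins at. That count gives a barrier of 14.7 kcal/mol above the minimum at the reactant end of the path, in electronic energy at ωB97M-V/def2-TZVP//B3LYP-D3(BJ)/def2-SVP in the gas phase.

The step leads on to the isocyanate `CC(C)=C[C@H](N=C=O)c1ccoc1`. The overall change is a reaction energy of -19.3 kcal/mol between the reactant and the product, each at its lowest located minimum, in electronic energy at ωB97M-V/def2-TZVP//B3LYP-D3(BJ)/def2-SVP in the gas phase. The blind forecast of -22.0 kcal/mol for the reaction energy in electronic energy between the reactant and the product, each at its lowest located minimum at ωB97M-V/def2-TZVP//B3LYP-D3(BJ)/def2-SVP in the gas phase turned out 2.7 kcal/mol too low. The path shows a reaction energy of -18.2 kcal/mol between the minima at the two ends of the path, in electronic energy at ωB97M-V/def2-TZVP//B3LYP-D3(BJ)/def2-SVP in the gas phase. The calculation also holds a reaction energy of -21.6 kcal/mol between the minima at the two ends of the path, in electronic energy at B3LYP-D3(BJ)/def2-SVP in the gas phase.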